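`C[N-:4][N+:9]#[C:6]C(F)(F)F.CC[CH:8]=[C:1](C)C>>CC[C@H:8]1[N:4](C)[N:9]=[C:6](C(F)(F)F)[C:1]1(C)C`

`C[N-:4][N+:9]#[C:6]C(F)(F)F.C[C:1](C)=[CH:8]CC#N>>C[N:4]1[N:9]=[C:6](C(F)(F)F)[C:1](C)(C)[C@H:8]1CC#N`

The two reactions drawn here belong to one class: read from left to right, each is a 1,3-dipolar cycloaddition of a nitrile imine to an alkene.

The single change between the two structures lies on C8 of the alkene: the ethyl member carries an ethyl group there, and the cyanomethyl member carries a cyanomethyl group, a methylene carbon that bears a cyano group. The nitrile imine is the same molecule in both reactions. Its chain of three heavy atoms runs from N4, which bears a methyl group and the formal negative charge, through N9, which bears the formal positive charge, to C6, which bears a trifluoromethyl group and is triply bonded to N9. The alkene has its double bond between C1 and C8; C1 bears two methyl groups, and C8 bears one hydrogen and the varied group. In both reactions two new bonds form, C6-C1 and N4-C8, and no bond is drawn as breaking outright. C1-C8 drops to a single bond, and C6-N9 passes from triple to double as drawn. The varied group stands directly on C8, an atom that gains a bond; in the cyanomethyl member the methylene carbon separates the cyano group from C8. Each product is a neutral five-membered ring made up of C8, N4, N9, C6 and C1, with a double bond between N9 and C6. N4 keeps its methyl group, C6 its trifluoromethyl group, C1 its two methyl groups, and C8 its hydrogen and the varied group.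

Either member's barrier starts from the separated molecules; the kind of energy and the medium stay the same throughout: electronic energy, in the gas phase; no structure is optimised anew for either level: the geometries are those of B3LYP-D3(BJ)/def2-SVP; two barriers that lie 1.0 kcal/mol or less apart count as too close to call.

At M06-2X/def2-TZVP the calculation gives 9.9 kcal/mol for the ethyl member and 7.9 kcal/mol for the cyanomethyl member; between the two lies a gap of 2.0 kcal/mol, the cyanomethyl member being the lower.

At ωB97M-V/def2-TZVP the barrier is 8.1 kcal/mol for the ethyl member and 6.2 kcal/mol for the cyanomethyl member: the two lie 1.9 kcal/mol apart, and the cyanomethyl member has the lower barrier.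

With the change of level the ethyl member's barrier moves by -1.8 kcal/mol and the cyanomethyl member's by -1.7 kcal/mol: the gap (the cyanomethyl member's barrier less the ethyl member's) goes from -2.0 kcal/mol to -1.9 kcal/mol and so moves by 0.1 kcal/mol.

Over 113 counted pairs, made of 141 reactions of this class, by size, the median move is 1.5 kcal/mol for a barrier and 0.2 kcal/mol for a gap, and eight gaps of ten move by 0.3 kcal/mol or less; taken over the 80 pairs whose gap is called at M06-2X/def2-TZVP: the same order at ωB97M-V/def2-TZVP in 79, the other order in none, too close to call in 1; this pair is among those counted.

Where a further pair of the class comes in, the gap at ωB97M-V/def2-TZVP is estimated as the gap at M06-2X/def2-TZVP, plus or minus 0.3 kcal/mol in eight cases of ten; the barriers themselves move at least twice as far: 1.5 kcal/mol in the median against 0.2 kcal/mol; these numbers leave aside how near either level comes to the truth.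

The gap of this pair moves by 0.1 kcal/mol, which lies within the 0.3 kcal/mol that covers eight cases of ten; the order of the two holds, with the cyanomethyl member the lower at M06-2X/def2-TZVP as at ωB97M-V/def2-TZVP.

How often such an estimate holds was counted on some computed cases of the class; for further cases it may hold less often.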